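`Br[c:7]1[cH:3][cH:1]o[cH:6]1.COC(=O)[C:5](Cl)=[CH2:2]`

Before any number is quoted, what actually changes? Six atoms make up the ring in which the bonds change: C1, C3, C7 and C6 of the furan `Br[c:7]1[cH:3][cH:1]o[cH:6]1`, and C5 and C2 of the acrylate `[CH2:2]=[C:5](Cl)C(=O)OC`. C1-C5 forms and C6-C2 forms. C3-C7 rises to a double bond. C1-C3 drops to a single bond, C7-C6 drops to a single bond, and C5-C2 drops to a single bond. C7 bears the bromine; C5 bears the chlorine and the ester group. The transition state is endo, and the product is `COC(=O)[C@]1(Cl)C[C@H]2O[C@@H]1C=C2Br`.

How high is the barrier? That question is incomplete until it says what kind of energy, which level, which medium and which zero. As a convention, energies are given in electronic energy at ωB97M-V/def2-TZVP//B3LYP-D3(BJ)/def2-SVP in the gas phase, unless something else is named, and a barrier is counted from the separated molecules. On these terms the saddle point has a barrier of 17.0 kcal/mol in electronic energy above the separated molecules at ωB97M-V/def2-TZVP//B3LYP-D3(BJ)/def2-SVP in the gas phase.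

From where else can one count? With the other starting point, the same saddle point has a barrier of 22.2 kcal/mol in electronic energy above the complex of the two partners at ωB97M-V/def2-TZVP//B3LYP-D3(BJ)/def2-SVP in the gas phase.

How far apart do the two zeros lie at the level of the geometry itself? In the calculation, counted from the complex of the two partners the barrier in electronic energy at B3LYP-D3(BJ)/def2-SVP in the gas phase is 7.4 kcal/mol higher than counted from the separated molecules. Keep basis-set superposition in mind: with a double-zeta basis, partners that sit close use each other's basis functions, so the complex and the saddle point both come out a few kcal/mol too low relative to the separated molecules.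

What do other levels make of the same geometries? Side by side, with the saddle point and the minima on both sides kept as optimised at B3LYP-D3(BJ)/def2-SVP, the barrier in electronic energy above the separated molecules in the gas phase comes to 12.1 kcal/mol at B3LYP-D3(BJ)/def2-SVP, 9.0 kcal/mol at PBE0-D3(BJ)/def2-SVP, 19.2 kcal/mol at ωB97X-D/def2-TZVP and 17.0 kcal/mol at ωB97M-V/def2-TZVP. How does each single-point level stand against the geometry's own? For one of them, set against B3LYP-D3(BJ)/def2-SVP, PBE0-D3(BJ)/def2-SVP//B3LYP-D3(BJ)/def2-SVP lowers the barrier, counted from the separated molecules, by 3.1 kcal/mol, both in electronic energy in the gas phase. For another, set against B3LYP-D3(BJ)/def2-SVP, ωB97X-D/def2-TZVP//B3LYP-D3(BJ)/def2-SVP raises the barrier, counted from the separated molecules, by 7.1 kcal/mol, both in electronic energy in the gas phase.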